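`[cH:9]1c(Cl)c(c2ncc[cH:1][c:2]2[c:3]1-[c:5]1[c:4](c2c([o:7]1)ccc(c2)O)[CH3:8])O`

We begin with two fused ring systems on the whiteboard: a benzofuran, whose five-membered ring holds O7, and a quinoline, whose second six-membered ring holds the nitrogen. A single bond joins them, running from C5 of the five-membered ring to C3 of the quinoline. Here is the drawing: `[cH:9]1c(Cl)c(c2ncc[cH:1][c:2]2[c:3]1-[c:5]1[c:4](c2c([o:7]1)ccc(c2)O)[CH3:8])O`. Hydroxyl groups sit on each ring system, and a chlorine sits on the quinoline beside its hydroxyl. The moving part is C5-C3. What happens here is a turn about the bond linking two aromatic rings, through the flat form. Next to the axis, C4 bears a methyl group, O7 is bare, C2 belongs to a fused ring and C9 bears a hydrogen. In the flat form C4 lines up with C9, and O7 with C2. Energies and structures were taken from the neural network potential OrbMol v2.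

The forecaster, given only the drawing and the motion, took the unit for something like a naphthyl group on a five-membered ring, with crowding on both sides. In the flat arrangement it named the methyl pressing on H9 as the main clash, softened by the outer angles of the five-membered ring, which splay the methyl away from the bond. O7, small and without a hydrogen of its own, seemed to it a mild and perhaps faintly attractive neighbour for the peri hydrogen H1, and it judged this arrangement the better of the two flat ones, since the opposite one would drive the methyl into that hydrogen. It set aside the chlorine and both hydroxyl groups as remote spectators. It reasoned that two contacts acting together held the start clearly twisted, with conjugation pulling back only partly. Flattening, it thought, regained some conjugation between the electron-rich furan ring and the quinoline and offset part of the strain, leaving a modest barrier.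

Now we turn to the calculation. The potential approximates ωB97M-V with def2-TZVPD. We walk the path from the starting form to the final form. Barriers start from the first minimum, in gas-phase electronic energy. The path takes a climb of 4.4 kcal/mol to the saddle point. The path was followed from a single starting conformer. On the barrier the forecaster said 4.5 kcal/mol, which is 0.1 kcal/mol too high. Next we compare the two ends of the path: end minus start comes to 0.0 kcal/mol, and the two count as level. The twist about C5-C3 runs from about 50° through 0° at the top of the barrier to about 50°. For the twist at the start the forecast stood at 51°, about 1° too wide. At the top of the barrier the dihedral angle C4-C5-C3-C2 comes to 180°. We write the two contacts on the board: at the top of the barrier, where C4 meets C9, H8···H9 is down to 2.10 Å, and at the top of the barrier, where O7 meets C2, O7···H1 is down to 2.07 Å. C5-C3 keeps the value 1.47 Å from start to end, and the angle O7-C5-C3 stays at 117° throughout. Finally, we mark the boundary of this path. A second flat form, C4 beside C2, was left out.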